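Start with the drawing, for later reference: `CC[N:9]=[N+:5]=[N-:1].O=[N+]([O-])c1cccc([C:4]#[CH:2])c1>>CC[n:9]1[n:5][n:1][cH:2][c:4]1-c1cccc([N+](=O)[O-])c1`. On the azide side, N9 carries the ethyl group, N5 is the central nitrogen and N1 is the terminal one. On the alkyne side, C4 carries the benzene ring and C2 carries a hydrogen. That ring also has a nitro group, meta to the alkyne. Two bonds form, N9-C4 and N1-C2. In the product, N9, N5, N1, C2 and C4 make up a five-membered ring, so the ethyl group and the nitro-bearing ring end up on neighbouring ring atoms, N9 and C4.

The step drawn here, read from left to right, is a 1,3-dipolar cycloaddition of an azide to an alkyne.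

At the saddle point the reacting atoms form a ring of five atoms. That saddle point and the minima on both sides were optimised at B3LYP-D3(BJ)/def2-SVP, and each other level here is a single point on those geometries. The structures stay put from now on, and the level of theory is the one thing that changes.

So, what to pin down: how high is the barrier at the geometry's own level, and how far do the numbers at the other two levels differ from it? What does the reaction energy come to at each?

Convention for these notes: energies are given in electronic energy at B3LYP-D3(BJ)/def2-SVP in the gas phase and a barrier is counted from the separated molecules, unless something else is named.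

Own level of the geometry to begin with: the calculation gives a 12.3 kcal/mol barrier at B3LYP-D3(BJ)/def2-SVP in the gas phase, in electronic energy, above the separated molecules. The step as a whole carries a reaction energy of -74.4 kcal/mol at B3LYP-D3(BJ)/def2-SVP in the gas phase, in electronic energy, between the separate, relaxed molecules of the two sides.

Next up is B3LYP/def2-SVP, as a single point. The saddle point now comes with a 19.9 kcal/mol barrier at B3LYP/def2-SVP//B3LYP-D3(BJ)/def2-SVP in the gas phase, in electronic energy, above the separated molecules. For the whole step, the calculation has a reaction energy of -67.0 kcal/mol at B3LYP/def2-SVP//B3LYP-D3(BJ)/def2-SVP in the gas phase, in electronic energy, between the separate, relaxed molecules of the two sides. With B3LYP-D3(BJ)/def2-SVP as the reference, B3LYP/def2-SVP//B3LYP-D3(BJ)/def2-SVP gives a barrier, counted from the separated molecules, that is 7.6 kcal/mol higher, in electronic energy in the gas phase.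

Then comes ωB97X-D/def2-TZVP, again a single point on the same geometries. Here the saddle point comes with a 19.9 kcal/mol barrier at ωB97X-D/def2-TZVP//B3LYP-D3(BJ)/def2-SVP in the gas phase, in electronic energy, above the separated molecules. The whole step carries a reaction energy of -73.9 kcal/mol at ωB97X-D/def2-TZVP//B3LYP-D3(BJ)/def2-SVP in the gas phase, in electronic energy, between the separate, relaxed molecules of the two sides. With B3LYP-D3(BJ)/def2-SVP as the reference, ωB97X-D/def2-TZVP//B3LYP-D3(BJ)/def2-SVP gives a barrier, counted from the separated molecules, that is 7.6 kcal/mol higher, in electronic energy in the gas phase.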